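Start with what sits on the reacting atoms. The first partner is `O=C1CC[N+:3](=[CH2:5])[N-:7]1`, a five-membered ring with a carbonyl group in it. N3 carries the formal plus charge and a methylene end, C5, joined to it by a double bond. Next to N3 stands N7, which carries the formal minus charge and is bonded to the carbonyl carbon. The second partner is `N#CC[C:8]#[CH:4]`. Its triple bond runs from C4, the terminal carbon with its one hydrogen, to C8, which bears the cyanomethyl group. A methylene stands between the triple bond and the cyano group, so the cyano group sits on neither reacting carbon.

C5 and N7 must each bond to one alkyne carbon, and there are two ways to pair them. One way of closing the ring is `O=C1CC[N+:3](=[CH2:5])[N-:7]1.N#CC[C:8]#[CH:4]>>N#CC[C:8]1=[CH:4][N:7]2C(=O)CC[N:3]2[CH2:5]1`. In it, C5-C8 forms and N7-C4 forms. This is the substituted carbon at carbon path, and it ends in `N#CCC1=CN2C(=O)CCN2C1`. The other way is `O=C1CC[N+:3](=[CH2:5])[N-:7]1.N#CC[C:8]#[CH:4]>>N#CC[C:8]1=[CH:4][CH2:5][N:3]2CCC(=O)[N:7]21`. Here C5-C4 forms and N7-C8 forms, which puts the cyanomethyl-bearing carbon on N7. This is the substituted carbon at nitrogen path. On both paths C5-N3 drops to a single bond and C4-C8 drops from a triple to a double bond.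

The forecaster reasoned that C5 should be the electrophilic end of the ring partner. It reasoned that C4 would carry the larger orbital coefficient of the alkyne and would be the most open site. The forecaster thought that C5-C4 would be the better orbital match and that C8 would then meet the flat ring nitrogen N7. The forecaster expected that the substituted carbon at nitrogen path would have the lower barrier. The forecaster judged that a cyano group one methylene away from the triple bond would polarise it only weakly and that the gap between the paths should stay moderate.

Energies are given in electronic energy at ωB97M-V/def2-TZVP//B3LYP-D3(BJ)/def2-SVP in the gas phase and a barrier is counted from the separated molecules, unless something else is named. Now the order of the two barriers. The blind forecast that the substituted carbon at nitrogen path would have the lower barrier holds: the barrier in electronic energy above the separated molecules at ωB97M-V/def2-TZVP//B3LYP-D3(BJ)/def2-SVP in the gas phase on the substituted carbon at carbon path, 8.0 kcal/mol, is higher than that on the substituted carbon at nitrogen path, 6.0 kcal/mol. The blind forecast of 2.5 kcal/mol for the gap by which the substituted carbon at nitrogen path would lie below the other, both barriers taken in electronic energy above the separated molecules at ωB97M-V/def2-TZVP//B3LYP-D3(BJ)/def2-SVP in the gas phase, came out 0.5 kcal/mol too large, which counts as a hit.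

Setting the paths side by side, the barrier in electronic energy above the separated molecules at ωB97M-V/def2-TZVP//B3LYP-D3(BJ)/def2-SVP in the gas phase of the substituted carbon at carbon path lies 2.0 kcal/mol above that of the substituted carbon at nitrogen path, and the substituted carbon at nitrogen path is favoured over the substituted carbon at carbon path, of the paths computed.

What separates the two transition states? Some terms come first: charges are IAO charges and bond orders are Wiberg bond orders in the IAO basis, at B3LYP-D3(BJ)/def2-SVP. As for where each transition state stands along its path, the transition state is early in both paths. The two paths are about the same in the mean share of their change in bond order that the two forming bonds have made and the charge on C5, all at the transition state.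

Next comes the balance between the two forming bonds. The synchronicity at the transition state of the substituted carbon at nitrogen path, 0.76, is smaller than that at the transition state of the substituted carbon at carbon path, 0.92. Taken bond by bond, at the transition state of the substituted carbon at carbon path, C5-C8 and N7-C4 are about equally far along.

Charges on the alkyne carbons give a further contrast. One transition state carries a charge of -0.24 e on C4 at the transition state of the substituted carbon at nitrogen path beside a charge of 0.00 e on C8. The other carries a charge of -0.10 e on C8 at the transition state of the substituted carbon at carbon path beside a charge of -0.16 e on C4. On the ring nitrogen the calculation finds a charge of -0.30 e on N7 at the transition state of the substituted carbon at nitrogen path and a charge of -0.28 e on N7 at the transition state of the substituted carbon at carbon path.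

Now the end points of the two paths. The reaction energy in electronic energy between the separate, relaxed molecules of the two sides at ωB97M-V/def2-TZVP//B3LYP-D3(BJ)/def2-SVP in the gas phase on the substituted carbon at nitrogen path, -63.2 kcal/mol, is lower than that on the substituted carbon at carbon path, -61.2 kcal/mol.

For the method that built the geometries, the barrier in electronic energy above the separated molecules at B3LYP-D3(BJ)/def2-SVP in the gas phase on the substituted carbon at carbon path, 3.9 kcal/mol, is higher than that on the substituted carbon at nitrogen path, 1.2 kcal/mol.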